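Question: for the fragmentation `O=[C:3]1N[CH2:8][CH2:4][O:6]1>>[O:6]=[CH2:4].O=[C:3]1N[CH2:8]1`, state which bonds change, where on the path the transition state lies, in what sequence the bonds change, and how high the barrier is.

Answer. The reactant `O=[C:3]1N[CH2:8][CH2:4][O:6]1` is a ring of five atoms. C3 is the carbonyl carbon. It carries an exocyclic oxygen by a double bond and is flanked inside the ring by the nitrogen on one side and by O6 on the other. The nitrogen bears one hydrogen and is joined to the methylene carbon C8. C8 is joined to the second methylene carbon C4, and C4 is joined to O6, which completes the ring back to C3. The products are `[O:6]=[CH2:4]`, made of C4 and O6 alone, and `O=[C:3]1N[CH2:8]1`, a ring of three atoms in which C3, the nitrogen and C8 are all bonded to one another while the exocyclic carbonyl oxygen stays on C3.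

Comparing the two sides gives the list of changes. C4-C8 breaks. C3-O6 breaks. With these two bonds gone, the two-atom unit of C4 and O6 is free of the ring. C8-C3 forms, and this closes the three-membered ring. C4-O6 rises to a double bond. The four reacting atoms C3, O6, C4 and C8 make up a ring of four atoms in the transition state. The nitrogen keeps both of its ring bonds throughout.

Three questions are open. Do the two bond breakings and the ring closure run side by side or in sequence? Where on the path does the transition state come? How high is it?

Two conventions are needed to follow the path. On bonding, by bond order is meant the Wiberg bond order in the IAO basis. On energy, energies are given in electronic energy at B3LYP-D3(BJ)/def2-SVP in the gas phase, unless something else is named, and a barrier is counted from the minimum at the reactant end of the path.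

The place to begin is the reactant end, and the things to look at there are the gap between C8 and C3 across the ring and the two ring bonds that hold C4 and O6 in place. The calculation gives that at 1% of the stretch of the path in which the bonds change the electronic energy at B3LYP-D3(BJ)/def2-SVP in the gas phase is 34.4 kcal/mol above the minimum at the reactant end of the path, with C8-C3 at 2.20 Å (bond order 0.02), C4-C8 at 1.60 Å (0.95), C3-O6 at 1.46 Å (0.89).

Next comes the sequence of the changes, and the ring closure is held against each of the two breaking bonds in turn. For the carbon-carbon bond, the calculation finds that along the path C4-C8 changes before C8-C3. For the carbon-oxygen bond, it finds that along the path C8-C3 lags behind C3-O6.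

As for the location of the top, the calculation finds that the transition state comes at 62% of the stretch of the path in which the bonds change. Its height comes out as a barrier of 105.9 kcal/mol in electronic energy above the minimum at the reactant end of the path at B3LYP-D3(BJ)/def2-SVP in the gas phase. An energy evaluated on the same geometries with the second method gives a barrier of 109.5 kcal/mol in electronic energy above the minimum at the reactant end of the path at ωB97M-V/def2-TZVP//B3LYP-D3(BJ)/def2-SVP in the gas phase.

What remains is the product end, where the same three distances are to be read again: the contact that closes the small ring, and the two separations between that ring and the departing two-atom unit. According to the calculation, at 99% of the stretch of the path in which the bonds change the electronic energy at B3LYP-D3(BJ)/def2-SVP in the gas phase is 81.7 kcal/mol above the minimum at the reactant end of the path, with C8-C3 at 1.60 Å (bond order 0.82), C4-C8 at 2.69 Å (0.02), C3-O6 at 2.56 Å (0.02).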